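How high is the barrier of the step `CS(=O)(=O)[N:2]=[N+:7]=[N-:5].COC(=O)[C:6]#[C:9]C(F)(F)F>>COC(=O)[c:6]1[n:5][n:7][n:2](S(C)(=O)=O)[c:9]1C(F)(F)F`, and what does the number depend on? In the azide, N2 carries the sulfonyl group, N7 is the central nitrogen and N5 is the free end. In the alkyne, C6 carries the ester group and C9 carries the trifluoromethyl group. Two bonds form, N2-C9 and N5-C6. The drawn product holds a five-membered ring of three nitrogens and two carbons. As drawn, from left to right, this step is a 1,3-dipolar cycloaddition of an azide to an alkyne.

The forecaster reasoned that the sulfonyl group would lower the empty orbitals of the azide. It reasoned that the ester and trifluoromethyl groups would leave the alkyne electron-poor as well. The forecaster judged that the leading orbital interaction would then be a weak one, with the alkyne donating into the azide. The forecaster concluded that this pairing would set the height of the barrier. The forecaster reasoned that two new sigma bonds and a new aromatic ring would more than repay the two pi bonds lost. The step should therefore release energy.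

For the figures that follow, energies are given in electronic energy at ωB97M-V/def2-TZVP//B3LYP-D3(BJ)/def2-SVP in the gas phase and a barrier is counted from the separated molecules, unless something else is named. The calculation arrives at a barrier of 17.9 kcal/mol at ωB97M-V/def2-TZVP//B3LYP-D3(BJ)/def2-SVP in the gas phase, in electronic energy, above the separated molecules. The blind forecast of 22.0 kcal/mol for the barrier in electronic energy above the separated molecules at ωB97M-V/def2-TZVP//B3LYP-D3(BJ)/def2-SVP in the gas phase lies 4.1 kcal/mol over the calculated value.

The partners also form a complex, which gives a second starting point. The same saddle point has a barrier of 23.8 kcal/mol at ωB97M-V/def2-TZVP//B3LYP-D3(BJ)/def2-SVP in the gas phase, in electronic energy, above the complex of the two partners. The geometry's own level allows a direct comparison of the two zeros. Counted from the complex of the two partners the barrier in electronic energy at B3LYP-D3(BJ)/def2-SVP in the gas phase is 10.0 kcal/mol higher than counted from the separated molecules. One caution: in a basis of this size each partner borrows the other's basis functions once the two are close, which lowers the complex and the transition state by a few kcal/mol against the separated molecules (basis-set superposition).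

The level of theory comes next. Keeping the structures of the saddle point and of the minima on both sides as B3LYP-D3(BJ)/def2-SVP gave them, the barrier in electronic energy above the separated molecules in the gas phase is 11.1 kcal/mol at B3LYP-D3(BJ)/def2-SVP, 17.7 kcal/mol at ωB97X-D/6-311+G(d,p), 21.2 kcal/mol at ωB97X-D/def2-TZVP and 17.9 kcal/mol at ωB97M-V/def2-TZVP. As a shift, in electronic energy in the gas phase, the change from B3LYP-D3(BJ)/def2-SVP to ωB97X-D/6-311+G(d,p)//B3LYP-D3(BJ)/def2-SVP raises the barrier, counted from the separated molecules, by 6.6 kcal/mol. In the same way, in electronic energy in the gas phase, the change from B3LYP-D3(BJ)/def2-SVP to ωB97X-D/def2-TZVP//B3LYP-D3(BJ)/def2-SVP raises the barrier, counted from the separated molecules, by 10.1 kcal/mol.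

Continuum solvent models come last. At B3LYP-D3(BJ)/def2-SVP, in electronic energy, a conductor-like polarizable continuum model of acetonitrile in place of the gas phase raises the barrier, counted from the separated molecules, by 1.3 kcal/mol, and at B3LYP-D3(BJ)/def2-SVP, in electronic energy, the SMD (solvation model based on density) continuum model of acetonitrile in place of the gas phase moves the barrier, counted from the separated molecules, by 0.1 kcal/mol: the two values count as about the same. At B3LYP-D3(BJ)/def2-SVP, in electronic energy, a conductor-like polarizable continuum model of toluene in place of the gas phase moves the barrier, counted from the separated molecules, by 0.8 kcal/mol: the two values count as about the same, and at B3LYP-D3(BJ)/def2-SVP, in electronic energy, the SMD (solvation model based on density) continuum model of toluene in place of the gas phase moves the barrier, counted from the separated molecules, by 0.2 kcal/mol: the two values count as about the same.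

The step ends in the product ring. It has a -57.2 kcal/mol reaction energy at ωB97M-V/def2-TZVP//B3LYP-D3(BJ)/def2-SVP in the gas phase, in electronic energy, between the minima at the two ends of the path. It shows a -55.6 kcal/mol reaction energy at B3LYP-D3(BJ)/def2-SVP in the gas phase, in electronic energy, between the minima at the two ends of the path. It also carries a -64.2 kcal/mol reaction energy at ωB97M-V/def2-TZVP//B3LYP-D3(BJ)/def2-SVP in the gas phase, in electronic energy, between the separate, relaxed molecules of the two sides. The blind forecast of -52.0 kcal/mol for the reaction energy in electronic energy between the separate, relaxed molecules of the two sides at ωB97M-V/def2-TZVP//B3LYP-D3(BJ)/def2-SVP in the gas phase lies 12.2 kcal/mol over the calculated value.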